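`CC(=O)[N-:9][N+:1](C)=[CH2:3].C/[CH:4]=[CH:7]/C#N`

The bonds that have to be made are C3-C4 and N9-C7, and the reaction as drawn names them: `CC(=O)[N-:9][N+:1](C)=[CH2:3].C/[CH:4]=[CH:7]/C#N>>CC(=O)[N:9]1[N:1](C)[CH2:3][C@H:4](C)[C@H:7]1C#N`. As drawn, from left to right, this step is a 1,3-dipolar cycloaddition of an azomethine imine to an alkene. One reactant, `[CH2:3]=[N+:1](C)[N-:9]C(C)=O`, is a three-atom chain of N9, N1 and C3, with a formal negative charge on N9 and a formal positive charge on N1. N9 carries an acetyl group, and N1 carries a methyl group and a double bond to C3, a methylene end. The other reactant, `C/[CH:4]=[CH:7]/C#N`, has a double bond between C4, which carries a methyl group, and C7, which carries a cyano group; each of these two carbons also bears one hydrogen. C3-N1 drops to a single bond. C4-C7 drops to a single bond as well. The product, `CC(=O)[N:9]1[C@H:7](C#N)[C@@H:4](C)[CH2:3][N:1]1C`, holds a new five-membered ring of N9, N1, C3, C4 and C7 and carries no formal charge. C4 now bears C3 beside its methyl group, C7 bears N9 beside its cyano group, and C3 has become a ring methylene joined to N1 and C4. Measured from the separated molecules, the two barriers share one level, B3LYP-D3(BJ)/def2-SVP, which also gave geometries and harmonic frequencies; each gas counts as ideal, 1 atm, 298.15 K; in this class two molecules meet at the saddle point. To reach a free energy of activation the electronic barrier is corrected for zero-point energy, for thermal enthalpy and, through minus the temperature times its change, for entropy. For this step the calculation gives 4.5 kcal/mol in electronic energy and 19.5 kcal/mol in free energy: its correction is +15.0 kcal/mol. The entropy term alone comes to +14.1 kcal/mol: at the saddle point two molecules move as one unit, and free motion has turned into vibration. +14.6 kcal/mol is the median correction over 101 of the class's steps, and +13.8 kcal/mol to +15.4 kcal/mol holds four in five of them; the step told here lies inside that range. A margin of 0.8 kcal/mol around the electronic barrier plus 14.6 kcal/mol took in at least four in five of these steps: keep it for a further step. Applied here the rule yields 19.1 kcal/mol, the calculation 19.5 kcal/mol; that leaves 0.4 kcal/mol, which is inside the margin.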